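In `[C@H]1(C)C[C@@H](C(=O)c2ccc([C:9](=[CH2:3])CO)c(C)c12)O.F[C:6](F)F>>Cc1c([C:9]([CH2:3][C:6](F)(F)F)CO)ccc2c1[C@H](C[C@H](O)C2=O)C`, C3 is a methylene carbon, double-bonded to C9. C9 bears a hydroxymethyl group and is attached directly to the arene ring of the substrate, and the ring position next to that attachment carries a methyl group. C6, the radical carbon of the partner, bears three fluorines. In kind, the step is an addition of a carbon radical to the unsubstituted end of a vinyl arene. The new bond is C3-C6, and C3-C9 becomes single. As drawn, C9 in the product has three bonds to carbon and carries the unpaired electron.

Four questions are open. How far apart are C3 and C6 at the transition state? What has happened there to the length of the double bond? How high is the barrier? Where does the step finish in energy?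

The substrate has a C3-C9 length of 1.33 Å at the reactant end of the path. The forming bond and the double bond appear as C3-C6 measuring 2.46 Å in the transition state, with a C3-C9 separation of 1.34 Å at the saddle. For comparison, the new bond appears as C3-C6 measuring 1.52 Å at the path's product end, alongside C3-C9 measuring 1.50 Å in the path's last minimum.

Now the energies. For these, gas-phase electronic energy is meant, measured from the partners' complex. Both geometries and energies were obtained with OrbMol v2, which is a neural network potential. The climb to the transition state comes out as a 1.0 kcal/mol barrier. For the overall step, the computation returns a -40.6 kcal/mol reaction energy from one end of the path to the other. The start is one located arrangement of the partners, in one conformer, which need not be the lowest. The potential imitates ωB97M-V with def2-TZVPD.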